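The reactant `C/[CH:8]=[C:9](C)\[C:1](O)=[CH:6]/N` is an open chain of four conjugated carbons, C8, C9, C1 and C6. C8 is a chain end and bears a methyl group and a hydrogen. C9 bears a methyl group, C1 bears a hydroxy group, and C6, the other chain end, bears an amino group and a hydrogen. The product `C[C@H:8]1[C:9](C)=[C:1](O)[C@@H:6]1N` holds the same four carbons in a four-membered ring.

Which bonds must change? C6-C8 forms and joins the two chain ends. In the drawn structures C1-C6 drops to a single bond, C9-C8 drops to a single bond, and C1-C9 rises to a double bond. The reacting atoms form a ring of four atoms at the transition state.

What would one expect from the structures alone? The forecaster reasoned that the closure gives up a conjugated system and builds a small ring, so that the product should lie above the reactant. It reasoned that the amino and hydroxy groups would soften the pi system and would steady the closing transition state somewhat. The barrier was therefore expected to lie a bit below that of an unsubstituted diene closure. The forecaster argued that C6-C8 would have to shorten greatly on a rising path, so the transition state should come late. The forecaster pictured a single pericyclic event with no intermediate, so the path should run in one stage.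

Two conventions come before the numbers. For the energies, barriers are counted from the minimum at the reactant end of the path; unless something else is named they are given in electronic energy, in the gas phase, at B3LYP-D3(BJ)/def2-SVP. For the bonds, charges are IAO charges and bond orders are Wiberg bond orders in the IAO basis.

Where do the two chain ends stand near the start of the stretch? In the calculation, at 25% of the stretch of the path in which the bonds change the electronic energy at B3LYP-D3(BJ)/def2-SVP in the gas phase is 35.9 kcal/mol above the minimum at the reactant end of the path, with C6-C8 at 2.61 Å (bond order 0.18).

The next thing to look at is the top of the path and its place. The computed path has the transition state lies at 58% of the stretch of the path in which the bonds change. On the position of the saddle point: the blind forecast that the transition state would be late does not hold: judged by how far the bond changes have come, the transition state is central.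

How high is that top? The climb comes out as a 51.3 kcal/mol barrier in electronic energy above the minimum at the reactant end of the path at B3LYP-D3(BJ)/def2-SVP in the gas phase. A single-point energy on the same geometry yields a 53.1 kcal/mol barrier in electronic energy above the minimum at the reactant end of the path at ωB97M-V/def2-TZVP//B3LYP-D3(BJ)/def2-SVP in the gas phase. As for the height, the blind forecast of 36.0 kcal/mol for the barrier in electronic energy above the minimum at the reactant end of the path at B3LYP-D3(BJ)/def2-SVP in the gas phase lies 15.3 kcal/mol under the calculated value.

What remains is the product end, where the distance between C6 and C8 and the energy are the things to read. There, at 100% of the stretch of the path in which the bonds change the electronic energy at B3LYP-D3(BJ)/def2-SVP in the gas phase is 23.1 kcal/mol above the minimum at the reactant end of the path, with C6-C8 at 1.72 Å (bond order 0.90).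

Does anything interrupt the way between the two ends? The blind forecast that the path would run in one stage holds: the path has a single stage.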